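`C/[N:2]=[N+:9](\C)[N-:4]C(=O)CC#N.C[C:5]#[CH:3]>>C[N:2]1[N:9](C)[N:4](C(=O)CC#N)[CH:3]=[C:5]1C`

`C/[N:2]=[N+:9](\C)[N-:4]C(=O)CC#N.N#CC[C:5]#[CH:3]>>C[N:2]1[N:9](C)[N:4](C(=O)CC#N)[CH:3]=[C:5]1CC#N`

Taken from left to right as drawn, the one reaction is a 1,3-dipolar cycloaddition of an azimine to an alkyne and so is the other.

The single change between the two structures is one group: a methyl group in the methyl member, a cyanomethyl group in the cyanomethyl member. On the left-hand side of each member stand two molecules. One is the azimine, a chain of three nitrogens: N2 carries a methyl group and is drawn with a double bond to N9, N9 carries a methyl group and a formal positive charge, and N4 carries a formal negative charge and a cyanoacetyl group. The other is a terminal alkyne, with a triple bond between C5 and C3 and a hydrogen on C3. On the right-hand side of each member stands a single molecule, a five-membered ring of N2, N9, N4, C3 and C5, with no formal charges. The right-hand side has two bonds that the left-hand side lacks, N2-C5 and N4-C3. N2-N9 drops to a single bond, and C5-C3 drops to a double bond. The varied group stands directly on C5, an atom whose bonds change: on the left-hand side C5 is an alkyne carbon, and on the right-hand side it is a ring carbon bonded to N2. In the cyanomethyl member, one methylene carbon separates the cyano group from C5.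

The four numbers rest on the structures optimised at B3LYP-D3(BJ)/def2-SVP; a reaction energy is, for both members, the difference between the separate, relaxed molecules of the two sides, left-hand side subtracted from right-hand side; a difference of 1.0 kcal/mol or less is too close to call; above that, the lower reaction energy is the more negative or less positive one; the four reaction energies are electronic energies, computed for the gas phase.

Taken at B3LYP-D3(BJ)/def2-SVP, the reaction energy is -62.0 kcal/mol in the methyl member's case and -64.6 kcal/mol in the cyanomethyl member's; the cyanomethyl member's reaction energy is the lower of the two, by 2.6 kcal/mol.

The methyl member's reaction energy at ωB97M-V/def2-TZVP amounts to -60.8 kcal/mol, the cyanomethyl member's to -63.3 kcal/mol: a difference of 2.5 kcal/mol, and the cyanomethyl member lies lower.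

Subtracting the methyl member's reaction energy from the cyanomethyl member's gives the energy of a formal exchange: the cyanomethyl member's reaction forwards, the methyl member's backwards.

The methyl member's reaction energy shifts by +1.2 kcal/mol between B3LYP-D3(BJ)/def2-SVP and ωB97M-V/def2-TZVP; the cyanomethyl member's shifts by +1.3 kcal/mol; with its sign, the difference is -2.6 kcal/mol before and -2.5 kcal/mol after the change, 0.1 kcal/mol apart.

Within the class (570 counted pairs from 377 reactions), the median sizes are 1.6 kcal/mol for the shift of a reaction energy and 1.1 kcal/mol for the change of a difference; in eight pairs out of ten the change stays at 2.0 kcal/mol or less; for the 447 pairs that can be ranked at B3LYP-D3(BJ)/def2-SVP, the ranking at ωB97M-V/def2-TZVP is the same in 417, reversed in 1 and too close to call in 29; that count includes this pair.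

If a further pair from the class is to be judged, take the difference at ωB97M-V/def2-TZVP to be its value at B3LYP-D3(BJ)/def2-SVP: within 2.0 kcal/mol of that value eight times out of ten; of the 447 ranked pairs the ranking survives in 417; for a single reaction energy the median shift is 1.6 kcal/mol, above the difference's 1.1 kcal/mol yet under two times that; agreement between the two settings is counted; the accuracy of either level is a separate matter.

In this pair the difference changes by 0.1 kcal/mol, within the rule's 2.0 kcal/mol; the cyanomethyl member stays the lower member, at B3LYP-D3(BJ)/def2-SVP and at ωB97M-V/def2-TZVP.

How often such an estimate holds was counted on some computed cases of the class; for further cases it may hold less often.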